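Look at the starting molecule with me: `C1N[C@H]1[C@H]1CN1`. You see two three-membered rings, built from two carbons and one nitrogen apiece, joined to one another through a carbon-carbon bond. With the reacting atoms marked it reads `C1N[C@H]1[C@H:4]1C[NH:1]1`. C4 is the ring carbon that carries the link to the other ring, H4 is the hydrogen on it, and N1 is the nitrogen of the same ring, bonded directly to C4.

Now the product, `C1N[C@H]1[C-:4]1C[NH2+:1]1`. What has moved? Only H4. The C4-H4 bond breaks, and the N1-H4 bond forms. As drawn, C4 is left with a formal negative charge and N1, now holding two hydrogens, takes a formal positive one. The two rings stay closed in both drawings, and the second ring is a bystander.

How does a hydrogen pass between two atoms that are already neighbours? N1, C4 and H4 are the reacting atoms, and at the transition state they form a ring of three atoms. Where on the path does that point lie? In the calculation, the transition state is central.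

How high is the climb? A word on conventions before the energies: what follows is electronic energy at ωB97M-V/def2-TZVP on geometries from B3LYP-D3(BJ)/def2-SVP in the gas phase wherever nothing else is named, with each barrier counted from the minimum at the reactant end of the path. For this hydrogen shift the calculation finds a barrier of 64.9 kcal/mol in electronic energy above the minimum at the reactant end of the path at ωB97M-V/def2-TZVP//B3LYP-D3(BJ)/def2-SVP in the gas phase. And where does the path end? The product side comes out with a reaction energy of 46.9 kcal/mol in electronic energy between the minima at the two ends of the path at ωB97M-V/def2-TZVP//B3LYP-D3(BJ)/def2-SVP in the gas phase.

Now put yourself in the position of somebody who has the drawings alone and wants a number. You look for relatives. What makes a reaction a relative of ours?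

The members of the class share this much: N1-H4 forms, and C4-H4 breaks, from one reactant molecule, in the data set of Grambow, Pattanaik and Green, computed anew at B3LYP-D3(BJ)/def2-SVP. Nothing else is shared by rule. The numbers of the class are counted over 52 of the reactions of this class from the data set of Grambow, Pattanaik and Green that we have computed anew, drawn by lot, each with a path of our own that joins its two ends.

Your anchor from this set is a median barrier of the class of 75.6 kcal/mol in electronic energy above the minimum at the reactant end of the path. Alongside it stands a median reaction energy of the class of 51.0 kcal/mol in electronic energy. How did the card do for our case? Here the class card's estimate of 75.8 kcal/mol for the barrier in electronic energy above the minimum at the reactant end of the path at ωB97M-V/def2-TZVP//B3LYP-D3(BJ)/def2-SVP in the gas phase, made without this reaction, came out 10.9 kcal/mol too high. How sharp is such a tool over its own set? Its record is a mean absolute error of 8.9 kcal/mol for the card's own estimate of the barrier in electronic energy (the median of the other members), each member left out in turn, and for 10% of the members the left-out estimate lies within two kcal/mol of the calculated barrier.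

The same game can be played with geometry. What do the saddle points of the set look like? They show a median N1-H4 length of 1.18 Å at the transition states of the class, with a 90th-percentile N1-H4 length of 1.25 Å and a 90th-percentile C4-H4 length of 1.57 Å. For the bond to nitrogen, the class card's estimate of 1.18 Å for N1-H4 at the transition state, made without this reaction, came out 0.01 Å too short. For the bond to carbon, the class card's estimate of 1.39 Å for C4-H4 at the transition state, made without this reaction, came out 0.02 Å too long. The optimised saddle point of our own reaction has 1.19 Å for N1-H4 and 1.37 Å for C4-H4 at the transition state.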